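`C[SiH:3](C)[O:9]/[C:1](C(F)(F)F)=[CH:7]\[C:2](c1ccccn1)=[O:5]>>C[SiH:3](C)[O:5]/[C:2](c1ccccn1)=[CH:7]\[C:1](C(F)(F)F)=[O:9]`

`C[SiH:3](C)[O:9]/[C:1](C(F)(F)F)=[CH:7]\[C:2](C(F)F)=[O:5]>>C[SiH:3](C)[O:5]/[C:2](C(F)F)=[CH:7]\[C:1](C(F)(F)F)=[O:9]`

As drawn, from left to right, either reaction is a 1,5-shift of a silyl group between the two oxygens of a silyl enol ether of a 1,3-dicarbonyl compound.

Single change between the two: the group on C2. The 2-pyridyl member has a 2-pyridyl ring there, bonded to C2 through the ring carbon next to the nitrogen; the difluoromethyl member has a difluoromethyl group. Nothing else differs. Note for later: C2 is itself no end of a bond that forms or breaks. It is the neighbour of O5, and O5 takes a new bond, which puts the varied group next to a reacting atom. The ring nitrogen of the 2-pyridyl member has no bond that forms or breaks.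

Reactant, both members: the chain runs C1, C7, C2. C1 carries a trifluoromethyl group and O9, and it is double-bonded to C7, which has one hydrogen. C2 is a ketone carbon, double-bonded to O5. O9 holds Si3, a silicon with two methyl groups and one hydrogen.

What happens, alike in both: O5-Si3 forms and O9-Si3 breaks, the silyl group passing from O9 to O5. Along the chain, C7-C1 drops to a single bond, C2-C7 rises to a double bond, O5-C2 drops to a single bond and C1-O9 rises to a double bond.

Products: each is again a silyl enol ether, now on the other oxygen, with C1 as a ketone carbon bearing its trifluoromethyl group and C2 as the enol ether carbon bearing the 2-pyridyl ring or the difluoromethyl group.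

Each structure is the one optimised at B3LYP-D3(BJ)/def2-SVP, whatever the level of its energy; a gap is called only where it is larger than 1.0 kcal/mol; every barrier below is an electronic energy in the gas phase; both members' barriers are counted from the reactant at its lowest located minimum.

The barriers at B3LYP-D3(BJ)/def2-SVP are 9.3 kcal/mol for the 2-pyridyl member and 11.0 kcal/mol for the difluoromethyl member: the two lie 1.7 kcal/mol apart, and the 2-pyridyl member has the lower barrier.

At B3LYP-D3(BJ)/def2-TZVP the barrier is 9.9 kcal/mol for the 2-pyridyl member and 12.3 kcal/mol for the difluoromethyl member; the 2-pyridyl member's is the lower by 2.4 kcal/mol.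

The barriers move by +0.6 kcal/mol for the 2-pyridyl member and by +1.3 kcal/mol for the difluoromethyl member between B3LYP-D3(BJ)/def2-SVP and B3LYP-D3(BJ)/def2-TZVP; taken as the difluoromethyl member's barrier less the 2-pyridyl member's, the gap is +1.7 kcal/mol at B3LYP-D3(BJ)/def2-SVP and +2.4 kcal/mol at B3LYP-D3(BJ)/def2-TZVP, a move of 0.7 kcal/mol.

With 42 pairs of 51 reactions of this class counted, 0.6 kcal/mol is the median size of a barrier's move and 0.4 kcal/mol that of a gap's; eight of ten gaps move by 0.9 kcal/mol or less; the order that is called at B3LYP-D3(BJ)/def2-SVP, in 16 pairs, stands at B3LYP-D3(BJ)/def2-TZVP in 14, is turned round in none and is too close to call in 2; this pair is among those counted.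

With a further pair of the class in view, carry the gap over from B3LYP-D3(BJ)/def2-SVP to B3LYP-D3(BJ)/def2-TZVP unchanged and allow 0.9 kcal/mol, which covers eight cases of ten; the barriers themselves move somewhat further: 0.6 kcal/mol in the median against 0.4 kcal/mol, less than twice as far; none of these numbers says how accurate either level is.

Worked on this pair: a move of 0.7 kcal/mol, within the 0.9 kcal/mol that eight of ten keep; the pair's order holds: the 2-pyridyl member has the lower barrier at B3LYP-D3(BJ)/def2-SVP and at B3LYP-D3(BJ)/def2-TZVP.

How often such an estimate holds was counted on some computed cases of the class; for further cases it may hold less often.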